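A: How high is the barrier in this molecule?

B: Start from the drawing: `n1c(Oc2c[cH:3][c:6](-[c:5]3[c:7]([O:1]CC)ncn[c:9]3[CH3:8])[c:4](c2)[CH3:10])c2c(cc1)occ2` The bond that turns is C5-C6, which joins a pyrimidine ring to a benzene ring. An ethyl group hangs from O1, and the benzene ring carries an ether oxygen opposite C6, linking it to a furan fused onto a pyridine. The motion is a turn around the bond that joins two aromatic rings, by way of the flat form.

A: What sits around that bond?

B: Around C5-C6, C4 bears a methyl group, C3 bears a hydrogen, C7 bears an ether oxygen and C9 bears a methyl group.

A: Where do the numbers come from?

B: OrbMol v2 (a neural network potential) gave both energies and geometries.

A: Which atoms meet in the passage?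

B: In the flat form C7 lines up with C3, and C9 with C4. The passage with C7 facing C4 was not computed.

B: The forecaster, holding only the drawing, saw the axis hemmed in on both sides of the C5 ring and judged that the rings would rest almost at right angles, a little off true because their substituents differ. Little overlap between the rings remained to pull them toward one plane. The demanding moment, in that reading, was the methyl on C9 meeting the methyl on C4 head-on, while the oxygen on C7 passed the hydrogen on C3 at milder cost, perhaps with a faint attraction between them. The ethyl was expected to turn away from the axis and add little bulk. To ease the methyl contact, the forecaster pictured the rings bending apart, the central bond stretching, the methyls rotating to mesh, and the system stopping short of true flatness. The estimate then started from a biaryl with facing methyls and added a surcharge for the oxygen and hydrogen side, with little relief from the angles at the nitrogen ring.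

A: What did the calculation give?

B: Barriers start from the starting form, as gas-phase electronic energy. The passage costs a barrier of 31.8 kcal/mol. The barrier comes from a single initial conformer. For the barrier the forecast stood at 21.0 kcal/mol, 10.8 kcal/mol too low. The potential was fitted to ωB97M-V/def2-TZVPD.

A: How far does the twist go?

B: At the transition state the twist about C5-C6 comes to 13°; it is about 75° in the first minimum and about 75° in the second minimum. The guess for the twist at the start, 84°, lay about 9° too wide. The torsion angle C7-C5-C6-C4 is 170° at the saddle.

A: Which contacts tighten at the barrier top?

B: At the saddle point, where C7 meets C3, O1···H3 is down to 2.08 Å. At the transition state, where C9 meets C4, H8···H10 is down to 1.95 Å.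

A: What do the central bond and its neighbouring angle do?

B: C5-C6 goes from 1.49 Å in the first minimum to 1.51 Å at the saddle point and to 1.49 Å in the second minimum. At the saddle point the angle C5-C6-C3 comes to 115°; it is 119° in the first minimum and 120° in the second minimum.

A: Do the two ends differ in energy?

B: End minus start is 0.1 kcal/mol, too little to call one the lower.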